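`C[CH:2]([CH:4]=[O:7])[C:9](N)=O.C[OH:3]`

The question is how far, and which way, the barrier of this step differs between two kinds of calculation on one set of geometries, whether the step goes with its class, and what to allow for on a next step. C2 carries a methyl group, a hydrogen, the aldehyde carbon C4 and the amide carbon C9, and the partner is methanol with its hydroxyl group: `C[CH:2]([CH:4]=[O:7])[C:9](N)=O.C[OH:3]>>C[O:3][CH:2](C)[CH:4]([OH:7])[C:9](N)=O`. A carbon-carbon bond forms, a carbon-oxygen bond forms, a hydrogen-oxygen bond forms, a carbon-carbon bond breaks, a hydrogen-oxygen bond breaks and a carbon-oxygen double bond becomes a single bond: this step and the other members of its class, steps that start from two molecules, taken from a public data set and computed anew, share this pattern of bonds. Of a structure only the changing bonds, and which of them have an atom in common, decide on membership; 10 non-hydrogen atoms is the largest member's size. The first reactant is an aldehyde and a primary amide in one molecule, with both carbonyl carbons attached to C2. C4 bears one hydrogen and the double bond to O7, and C9 bears the amino group and its own oxygen. In the second reactant, methanol, O3 bears a methyl group and H3. O3-H3 breaks, and O7-H3 forms. C2-O3 forms at the carbon that holds the methyl group. C2-C9 breaks and C4-C9 forms, so the amide group passes from C2 to its neighbour C4. C4-O7 drops to a single bond. At the saddle point the reacting atoms C2, C4, C9, O3, O7 and H3 form a ring of six atoms. In the product, C2 bears a methoxy group in place of the amide group, and C4 bears a hydroxyl group and the amide group. Gas phase, electronic energies, barriers from the separated molecules; the geometries come from B3LYP-D3(BJ)/def2-SVP. This step's barrier is 57.2 kcal/mol at M06-2X/def2-TZVP and 56.9 kcal/mol at ωB97M-V/def2-TZVP: it moves by -0.3 kcal/mol. Eight of ten of the 33 steps of its class computed alike show a move between -0.8 kcal/mol and +0.6 kcal/mol, with a median of -0.2 kcal/mol: this step lies inside that span. A small median move, -0.2 kcal/mol: the allowance is what to mind; the barrier at ωB97M-V/def2-TZVP of a next step computed alike is estimated by its barrier at M06-2X/def2-TZVP with the class's median added, give or take 0.8 kcal/mol: in the class itself that held for eight of ten or more of the steps. On this step itself the barrier at M06-2X/def2-TZVP lies 0.3 kcal/mol from the one at ωB97M-V/def2-TZVP; the median added brings it to 57.0 kcal/mol, 0.1 kcal/mol away: within the allowance. The 33 steps counted include this step.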